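The bonds to be made and broken carry the atom labels of the reaction `C[C:3](=O)[NH:8][CH:7](ON)[CH:4](C)C>>C[C:3](=O)[CH:4](C)C.[H]/[N:8]=[CH:7]/ON`. Sorted by what happens to the bonds, this step stands with steps that start from one molecule, from two public data sets, recomputed alike, in which likewise a carbon-carbon bond forms, a carbon-carbon bond breaks, a carbon-nitrogen bond breaks and a carbon-nitrogen single bond becomes a double bond. Membership goes by the changing bonds and by which of them share an atom, not by what else the molecule bears; the largest member has 10 non-hydrogen atoms. The reactant is one open-chain molecule, an amide whose nitrogen N8 carries one hydrogen. Its carbonyl carbon C3 bears a methyl group and the carbonyl oxygen and is joined to N8. On the other side of N8 stands C7, a saturated carbon with one hydrogen, an aminooxy group attached through oxygen, and C4 as its carbon neighbour. C4 is the methine carbon of an isopropyl group: it bears one hydrogen and two methyl groups. The reacting atoms lie along the chain in the order C3, N8, C7, C4, and the two end atoms of that chain are unbonded in the reactant. One bond forms, C4-C3, between those end atoms. Two bonds break: C4-C7 and C3-N8. The bond C7-N8 rises to a double bond. At the saddle point the reacting atoms form a ring of four atoms, C3, N8, C7 and C4. The step yields two molecules. One is methyl isopropyl ketone, in which C3 bears C4 in place of N8. The other is an imine with a new double bond between C7 and N8: N8 carries a hydrogen, and C7 carries a hydrogen and the aminooxy group. Counted from the minimum at the reactant end of the path: electronic energies, gas phase, geometries from B3LYP-D3(BJ)/def2-SVP throughout. The barrier of this step: 90.4 kcal/mol at B3LYP-D3(BJ)/def2-SVP; 95.2 kcal/mol at ωB97M-V/def2-TZVP; the move, +4.8 kcal/mol. The 162 steps of its class computed alike show +2.0 kcal/mol in the median for that change, eight of ten between -2.4 kcal/mol and +4.5 kcal/mol: this step lies over the upper end of that span. A median move of +2.0 kcal/mol is less than the scatter around it: the allowance counts for more than the median; for a next step computed alike expect the barrier at ωB97M-V/def2-TZVP within 4.4 kcal/mol of its barrier at B3LYP-D3(BJ)/def2-SVP plus the class's median: the sum lay that near in eight of ten or more of the steps counted. This step's own barriers, 90.4 kcal/mol at B3LYP-D3(BJ)/def2-SVP and 95.2 kcal/mol at ωB97M-V/def2-TZVP, differ by 4.8 kcal/mol; the class's median added gives a sum of 92.4 kcal/mol, 2.8 kcal/mol away: within the allowance; the allowance is the greater distance from the median to an end of the span, so a step past the end nearer the median may still lie within it. This step is one of the 162 steps counted.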